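Reading the structures before anything else. Both reactants, `[N-:4]=[N+:7]=[N:5][c:3]1cccc(-c2ccoc2)[n:9]1` and `[N-:4]=[N+:7]=[N:5][c:3]1cccc(F)[n:9]1`, are pyridines with an azide on C3, the carbon beside the ring nitrogen N9. The azide chain runs N5, N7, N4, with N5 on C3 and N4 at the free end. The closure joins N9 to N4: N9-N4 forms, and the ring-closed products are `c1cc(-c2ccoc2)[n:9]2[n:4][n:7][n:5][c:3]2c1` and `Fc1ccc[c:3]2[n:5][n:7][n:4][n:9]12`. Only one group differs. The other carbon flanking N9 carries a 3-furyl ring in one member and a fluorine in the other. That group stands on neither the azide nor C3; it sits next to N9, an atom that gains a bond.

The forecaster reasoned that a group next to N9 would act almost directly on the lone pair that attacks N4. Fluorine there would pull electron density off N9 through the bonds, and that pull should make N9 a poor nucleophile. The forecaster judged a fluorine beside a ring nitrogen to be among the strongest deactivating placements. The 3-furyl group was expected to leave the lone pair intact or slightly enriched. The forecaster concluded that the 3-furyl member would have the lower barrier, and that the gap would stand clearly outside the noise.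

Unless something else is named, an energy here is an electronic energy at ωB97M-V/def2-TZVP on geometries from B3LYP-D3(BJ)/def2-SVP in the gas phase, and a barrier is counted from the reactant at its lowest located minimum. The blind forecast that the 3-furyl member would have the lower barrier holds: the barrier in electronic energy above the reactant at its lowest located minimum at ωB97M-V/def2-TZVP//B3LYP-D3(BJ)/def2-SVP in the gas phase for the fluoro member, 23.5 kcal/mol, is higher than that for the 3-furyl member, 19.5 kcal/mol. On the size of the gap, the blind forecast of 2.5 kcal/mol for the gap by which the 3-furyl member would lie below the other, both barriers taken in electronic energy above the reactant at its lowest located minimum at ωB97M-V/def2-TZVP//B3LYP-D3(BJ)/def2-SVP in the gas phase, came out 1.5 kcal/mol too small, which counts as a hit. From the 3-furyl member to the fluoro member, the barrier in electronic energy above the reactant at its lowest located minimum at ωB97M-V/def2-TZVP//B3LYP-D3(BJ)/def2-SVP in the gas phase of the fluoro member lies 4.0 kcal/mol above that of the 3-furyl member.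

Now the two transition states, one bond at a time. Bond orders are Wiberg bond orders in the IAO basis and charges are IAO charges, at B3LYP-D3(BJ)/def2-SVP. Start with N9-N4, the new bond at the atom beside the varied group. Member against member, the share of its change in bond order that N9-N4 has made at the transition state of the fluoro member, 43%, is larger than that at the transition state of the 3-furyl member, 36%. Placing each transition state on the path: the transition state of the 3-furyl member is early, and the transition state of the fluoro member is central.

Then the two ends of that new bond. At N9, the charge on N9 at the transition state of the 3-furyl member, -0.20 e, and that at the transition state of the fluoro member, -0.19 e, are about the same. At N4, the free end of the azide, the charge on N4 at the transition state of the 3-furyl member, -0.09 e, is more negative than that at the transition state of the fluoro member, -0.06 e.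

The step ends at the ring-closed product, and there the reaction energy in electronic energy between the separate, relaxed molecules of the two sides at ωB97M-V/def2-TZVP//B3LYP-D3(BJ)/def2-SVP in the gas phase for the 3-furyl member, -4.7 kcal/mol, is lower than that for the fluoro member, 5.7 kcal/mol.

One last look, at the level that supplied the geometries: the barrier in electronic energy above the reactant at its lowest located minimum at B3LYP-D3(BJ)/def2-SVP in the gas phase for the 3-furyl member, 19.6 kcal/mol, is lower than that for the fluoro member, 24.7 kcal/mol.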